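The bonds to be made and broken are read from the labels of `Cl[C:6]1=[CH:8][CH:13]=[CH:2][CH2:9][CH2:1]1.N#C/[CH:7]=[CH:12]/C#N>>Cl[c:6]1[cH:8][cH:13][cH:2][cH:9][cH:1]1.N#C[CH2:7][CH2:12]C#N`: H9-C7 and H1-C12 form, H9-C9 and C1-H1 break. The step drawn here, read from left to right, is a transfer of two hydrogens from a dihydroarene to an alkene, drawn as one step. The dihydroarene is a six-membered carbon ring, and its atoms run C6, C8, C13, C2, C9, C1 and back to C6. C6 carries the chlorine atom and is joined to C8 by a double bond. A second double bond joins C13 and C2, and C8-C13 is drawn as a single bond between the two. C9 and C1 are the two saturated ring carbons, neighbours joined by a single bond, and each bears two hydrogens: H9 is one of the pair on C9, H1 one of the pair on C1. C1 is the ring neighbour of C6, and C9 is the ring neighbour of C2. The chlorine atom therefore stands next to one of the two carbons that give up a hydrogen. The alkene has C7-C12 as its double bond, and C7 and C12 each bear one hydrogen and one cyano group, drawn trans across that bond. The two transferred hydrogens come from adjacent ring carbons and end on the two adjacent alkene carbons: H9 from C9 on C7, H1 from C1 on C12. C7-C12 drops to a single bond. In the ring, C9-C1, C9-C2, C1-C6 and C8-C13 gain double-bond character, and C6-C8 and C13-C2, drawn double in the reactant, become bonds of a benzene ring. That ring is new in `Cl[c:6]1[cH:8][cH:13][cH:2][cH:9][cH:1]1`, with the chlorine atom on C6 and one hydrogen on each of the other five carbons, while `N#C[CH2:7][CH2:12]C#N` has two hydrogens and one cyano group on each of C7 and C12. Both barriers count from the separated molecules, at B3LYP-D3(BJ)/def2-SVP in the gas phase, with geometries and harmonic frequencies of that level; in this class two molecules meet at the saddle point. Added here is the change in zero-point energy, the energy that a molecule's vibrations keep even at absolute zero. The barrier goes from 19.7 kcal/mol in electronic energy to 16.5 kcal/mol with zero-point energy: by -3.2 kcal/mol. 33 reactions of the class are counted: their median correction is -3.2 kcal/mol, and four of five run from -3.5 kcal/mol to -2.4 kcal/mol. Among these reactions a correction of -3.2 kcal/mol brought the electronic barrier to the one with zero-point energy, within a margin of 0.8 kcal/mol, in at least four cases in five. For this reaction the median correction gives 16.5 kcal/mol, the computed barrier 16.5 kcal/mol: a gap of 0.0 kcal/mol, inside the margin. B3LYP-D3(BJ)/def2-SVP puts this step's electronic barrier too low: on the same geometries ωB97M-V/def2-TZVP gives 30.6 kcal/mol.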